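Which groups sit on or next to the reacting atoms can be read off the structures as drawn: `[H]/N=[C:5]1/NC[N:4]1/[CH:1]=[N:6]/C>>[H]/N=[C:5]1/NC[N:4]=[CH:1][N:6]1C`.

The steps classed with this one are steps that start from one molecule, taken from two public data sets and computed anew; they share one pattern of bonds with it: a carbon-nitrogen bond forms, a carbon-nitrogen bond breaks, a carbon-nitrogen single bond becomes a double bond and a carbon-nitrogen double bond becomes a single bond. Membership goes by the changing bonds and by which of them share an atom, not by what else the molecule bears; the largest member has 9 non-hydrogen atoms.

What does the reactant hold? Its one ring has four members: C5, N4, a methylene carbon and a nitrogen that bears hydrogen. C5 is bonded to both ring nitrogens and carries an imine group outside the ring, with hydrogen on the imine nitrogen. N4 carries a side chain through C1. C1 bears one hydrogen and is double-bonded to N6, and N6 bears a methyl group.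

Which bonds change between these atoms? N6-C5 forms and C5-N4 breaks, so the side chain's far nitrogen takes the place of N4 on C5. C1-N4 rises to a double bond, and N6-C1 drops to a single bond. At the saddle point, C1, N4, C5 and N6 make up a ring of four atoms.

What is new in the product? The ring now has six members, with C1 and N6 built into it between N4 and C5. N6 bears C1, C5 and the methyl group. C1 bears its hydrogen and is double-bonded to N4.

Both barriers are electronic energies in the gas phase, counted from the minimum at the reactant end of the path, on geometries from B3LYP-D3(BJ)/def2-SVP. Between B3LYP/def2-SVP and B3LYP-D3(BJ)/def2-SVP this step's barrier moves by -1.4 kcal/mol: from 54.4 kcal/mol to 53.0 kcal/mol. The class's own record, 83 steps computed alike: a median move of 0.0 kcal/mol, eight of ten from -0.8 kcal/mol to +0.7 kcal/mol: this step lies under the lower end of that span. In the median the class hardly moves, by 0.0 kcal/mol: what matters is the allowance; the barrier at B3LYP-D3(BJ)/def2-SVP of a next step computed alike is estimated by its barrier at B3LYP/def2-SVP with the class's median added, give or take 0.8 kcal/mol: eight of ten or more of the counted steps lay inside. This step's own barriers, 54.4 kcal/mol at B3LYP/def2-SVP and 53.0 kcal/mol at B3LYP-D3(BJ)/def2-SVP, differ by 1.4 kcal/mol; with the median added the sum reads 54.4 kcal/mol and misses by 1.4 kcal/mol: outside the allowance. This step is itself among the 83 steps counted.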